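Start with what hangs on the reacting atoms. In the ring of `O=c1o[cH:6][cH:4][cH:9][c:8]1F`, C6 sits next to the ring oxygen, while C8 carries the fluorine and sits next to the carbonyl carbon; C4 and C9 lie between them. In `COB(OC)[C:7]#[CH:2]`, C7 carries the boron with its two methoxy groups, and C2 is the other alkyne carbon, carrying a hydrogen. The step as drawn is `O=c1o[cH:6][cH:4][cH:9][c:8]1F.COB(OC)[C:7]#[CH:2]>>COB(OC)[C:7]1=[CH:2][C@@H:6]2OC(=O)[C@@:8]1(F)[CH:9]=[CH:4]2`. The step drawn here, read from left to right, is a Diels-Alder reaction of a 2-pyrone with an alkyne. Two bonds form, C8-C7 and C6-C2. The drawn product keeps the ester link between C6 and C8 as a bridge, with a double bond at C7-C2 and the boron still on C7.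

The forecaster reasoned, mistakenly, that the ring oxygen would push electrons onto C6; that oxygen in fact donates to C4 and C8. The forecaster thought, also mistakenly, that C8 with its fluorine and carbonyl neighbour would be the poorer end of the ring, whereas in such a pyrone the end poorer in π electrons is C6. It reasoned that the boron group would make C2 the electrophilic end of the alkyne. On that reasoning, pairing the supposedly richer C6 with C2 should put C6-C2 ahead of C8-C7 at the transition state. With no bond to break, the path should run in one stage with no intermediate. The forecaster reasoned that the ring would have to give up some stabilization and that an alkyne would be a reluctant partner; it expected the boron group and the fluorine to help the pair along. It guessed that the transition state would be central, with bond formation roughly midway.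

In the calculation that follows, energies are given in electronic energy at B3LYP-D3(BJ)/def2-SVP in the gas phase, unless something else is named, and a barrier is counted from the complex of the two partners. The bond orders are of Wiberg's kind, in the IAO basis. On the two forming bonds, C8-C7 and C6-C2, at 3% of the stretch of the path in which the bonds change the electronic energy at B3LYP-D3(BJ)/def2-SVP in the gas phase is 11.3 kcal/mol above the complex of the two partners, with C8-C7 at 2.76 Å (bond order 0.04), C6-C2 at 2.48 Å (0.08).

Where does the transition state lie? The transition state comes at 34% of the stretch of the path in which the bonds change. The blind forecast that the transition state would be central does not hold: judged by how far the bond changes have come at the transition state, 35% on average (under 40% early, over 60% late), the transition state is early; the per cent of the stretch says where it lies on the way, which is another measure.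

Do the two new bonds change together or one after the other? At the transition state, C8-C7 is less advanced than C6-C2. C6-C2 reaches half of its change at 35% of the stretch of the path in which the bonds change, and C8-C7 reaches half of its change at 58% of that stretch. On the sequence, the blind forecast that C6-C2 would change before C8-C7 along the path holds: along the path C8-C7 lags behind C6-C2. The forecast that the path would run in one stage holds: the path has a single stage.

How high is the climb? The calculation gives a barrier in electronic energy above the complex of the two partners at ωB97M-V/def2-TZVP//B3LYP-D3(BJ)/def2-SVP in the gas phase that comes to 25.3 kcal/mol. Beside it stands a barrier in electronic energy above the complex of the two partners at B3LYP-D3(BJ)/def2-SVP in the gas phase that comes to 22.2 kcal/mol. The blind forecast of 21.0 kcal/mol for the barrier in electronic energy above the complex of the two partners at B3LYP-D3(BJ)/def2-SVP in the gas phase came out 1.2 kcal/mol too low, which counts as a hit.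

Back at the same two bonds, C8-C7 and C6-C2, at 97% of the stretch of the path in which the bonds change the electronic energy at B3LYP-D3(BJ)/def2-SVP in the gas phase is 12.9 kcal/mol below the complex of the two partners, with C8-C7 at 1.66 Å (bond order 0.86), C6-C2 at 1.53 Å (0.97). The point at 97% of that stretch is not the path's end: its energy stands 12.2 kcal/mol above the minimum at the product end of the path. The step has a reaction energy of -25.1 kcal/mol in electronic energy between the minima at the two ends of the path at B3LYP-D3(BJ)/def2-SVP in the gas phase.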